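The forecaster thought first of a four-membered ring closing between a carbonyl group and a carbon-carbon double bond. To the forecaster a symmetric closure of that kind was forbidden, so it expected the two new bonds to develop unevenly.

What do the drawings themselves say? The reaction is `C[C:6](O)=[O:2].C/[CH:7]=[CH:8]/N>>C[C@:6]1(O)[O:2][C@@H:8](N)[C@@H:7]1C`. Two bonds are new: C6-C7 forms and O2-C8 forms, and the four labelled atoms make up the ring of the product `C[C@H:7]1[C@H:8](N)[O:2][C@:6]1(C)O`. For the names used from here on, partner A is `C/[CH:7]=[CH:8]/N`, which bears C7 and C8, and partner B is `C[C:6](=[O:2])O`, which bears O2 and C6.

Which end would move first? The forecaster reasoned that the amino group pushes electron density toward C7, and it expected C7 to attack the carbonyl carbon C6. Positive charge should then gather on C8 next to the amino group, and negative charge should gather on O2. The closure of O2-C8 was expected to trail.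

How long would the two bonds be at the saddle point? The forecaster expected C6-C7 to be the more developed contact and O2-C8 to remain the longer one.

Where on the path would the saddle point lie? The forecaster reasoned that one bond would be substantially made and the other only starting, and it therefore guessed a central transition state.

How high would the barrier be? The forecaster argued that the hydroxyl oxygen of the acid should temper the electrophilic character of C6. It thought that the small ring of the product and the lack of any surrounding medium for the separated charges should add to the cost. Against this the forecaster held that the amine-bearing alkene should be a good nucleophile.

Now the calculation, geometry first. The saddle point it locates shows lengths of 1.72 Å for C6-C7 and 2.28 Å for O2-C8 at the transition state, with a single imaginary frequency of 657i cm-1.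

How far has each bond come? Here by bond order is meant the Wiberg bond order in the IAO basis, by charge the IAO charge, at B3LYP-D3(BJ)/def2-SVP. By that count C6-C7 has made 72% of its change in bond order at the transition state, while O2-C8 has made 20% of its change in bond order. On the sequence, along the path C6-C7 changes before O2-C8, and the path has a single stage.

Does charge move between the molecules? The calculation finds that partner A has given up 0.50 e of charge at the transition state. On the oxygen it gives -0.47 e on O2 at the reactant end of the path and -0.71 e on O2 at the transition state.

What does the climb cost? As a convention, energies are given in electronic energy at ωB97M-V/def2-TZVP//B3LYP-D3(BJ)/def2-SVP in the gas phase, unless something else is named, and a barrier is counted from the complex of the two partners. The calculation gives a 44.8 kcal/mol barrier in electronic energy above the complex of the two partners at ωB97M-V/def2-TZVP//B3LYP-D3(BJ)/def2-SVP in the gas phase. Across the whole step it gives a reaction energy of 6.9 kcal/mol in electronic energy between the minima at the two ends of the path at ωB97M-V/def2-TZVP//B3LYP-D3(BJ)/def2-SVP in the gas phase.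

The guesses can now be taken one at a time. On the carbon-carbon contact, the blind forecast of 2.08 Å for C6-C7 at the transition state came out 0.36 Å too long. On the oxygen-carbon contact, the forecast of 2.38 Å for O2-C8 came out 0.10 Å too long, which counts as a hit. On the place of the saddle point, the blind forecast that the transition state would be central holds: the saddle point is central. On the height, the blind forecast of 32.0 kcal/mol for the barrier in electronic energy above the complex of the two partners at ωB97M-V/def2-TZVP//B3LYP-D3(BJ)/def2-SVP in the gas phase came out 12.8 kcal/mol too low.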